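Drawn as `COC(=O)O[C:5]1=[CH:3][CH:7]=[CH:4][C@H:2]1[SiH3:1]>>COC(=O)O[C@:5]1([SiH3:1])[CH:3]=[CH:7][CH:4]=[CH:2]1`, the step starts from a five-membered carbon ring in which C2 carries a silyl group and one hydrogen, and the neighbouring C5 carries the oxygen of a methyl carbonate group. The remaining ring atoms, C3, C7 and C4, each bear one hydrogen. Reading round the ring in the reactant, C5 is doubly bonded to C3, C3 is singly bonded to C7, C7 is doubly bonded to C4, and C4 is singly bonded to C2, which is bonded to C5 and closes the ring. C2 is thus the one ring carbon with four single bonds, and C5 is a doubly bonded ring carbon with no hydrogen. On the product side, the silyl group stands on C5 beside the carbonate oxygen, while C2 keeps its hydrogen and has a double bond to C4. None of the bonds within the carbonate group stands among those that change.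

What has to happen can be read from the two sides of the arrow. Si1-C5 forms and Si1-C2 breaks, so one bond is made and one is lost. C2-C4 rises to a double bond, and C3-C7 rises to a double bond. C5-C3 drops to a single bond, and C7-C4 drops to a single bond. Both sides hold a five-membered ring with two double bonds, and only the positions of those double bonds differ. How high is the barrier of this step?

No structure was relaxed in a solvent: each number there rests on single points at the gas-phase geometries and is set against the gas phase; energies are electronic, at B3LYP-D3(BJ)/def2-SVP, the barrier counted from the minimum at the reactant end of the path; 0.5 kcal/mol or less counts as about the same. For the passage of Si1 from C2 to C5, the calculation gives a barrier of 16.5 kcal/mol in the gas phase. For acetonitrile, the conductor-like model leaves the barrier unchanged to the tenth of a kcal/mol; SMD lowers it by 0.1 kcal/mol: both count as about the same as in the gas phase. For toluene, the conductor-like model leaves the barrier unchanged to the tenth of a kcal/mol; SMD raises it by 0.1 kcal/mol: both count as about the same as in the gas phase. Between the two solvents in the conductor-like model the barrier differs by 0.0 kcal/mol, which counts as about the same. The methyl carbonate group is attached through its oxygen to C5 in both drawn structures. The charges are IAO charges. The labelled atoms are Si1 of the silyl group and the ring carbons C2, C3, C4, C5 and C7; at them Si1-C5 forms, Si1-C2 breaks, C2-C4 and C3-C7 rise to double bonds, and C5-C3 and C7-C4 drop to single bonds. At the transition state the labelled atoms bear 0.17 e less charge, signs aside, than at the reactant end of the path. Of every 100 steps computed alike whose labelled atoms bear over 0.10 e less charge, signs aside, at the transition state, acetonitrile in the conductor-like model lowers the barrier in 31, leaves it about the same in 36 and raises it in 33: this step is one of the 36 with about the same barrier; in SMD acetonitrile leaves this step's barrier about the same.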